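In `Cc1ccc(/[N:6]=[CH:1]/[CH:4]=[N+:8]=[N-:7])cc1>>Cc1ccc(-[n:6]2[cH:1][cH:4][n:8][n:7]2)cc1`, one bond has to be made, N6-N7, and no bond has to be broken outright; N6-C1 and C1-C4 exchange double and single bond. The step drawn here, read from left to right, is a ring closure of an alpha-diazoimine to a 1,2,3-triazole.

The reactant is an open chain of five atoms, N6, C1, C4, N8 and N7, with a para-tolyl group on one end. That group is a benzene ring carrying a methyl group para to the nitrogen, and it stands on N6, the imine nitrogen. N6 is joined to C1 by a double bond. C1 is the imine carbon; it bears one hydrogen and is linked by a single bond to C4. C4 also bears one hydrogen and is the carbon of the diazo group. N8 is the central nitrogen of that group, drawn with a formal positive charge, and N7 is its terminal nitrogen, drawn with a formal negative charge and carrying no substituent. N8-N7 is drawn as a double bond in this reactant. The two ends of the chain, N6 and N7, are the atoms that have to meet.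

N6-N7 closes a five-membered ring of N6, C1, C4, N8 and N7, and the product is drawn with no formal charges. In a Kekulé drawing of that ring, C1-C4 rises to a double bond, and N6-C1 and C4-N8 each drop to a single bond. N6 now bears the tolyl group and has C1 and N7 as ring neighbours; C1 and C4 each keep their hydrogen, and N7 and N8 carry no substituent. The tolyl group and its methyl group take part in none of the bond changes.

Electronic energies in the gas phase, barriers from the minimum at the reactant end of the path; both levels on geometries from B3LYP-D3(BJ)/def2-SVP. +2.3 kcal/mol: by so much this step's barrier moves from B3LYP-D3(BJ)/def2-SVP, 7.2 kcal/mol, to ωB97M-V/def2-TZVP, 9.5 kcal/mol. Its class, 31 steps computed alike, has a median of +2.3 kcal/mol for that change, with eight of ten from +2.1 kcal/mol to +2.3 kcal/mol: this step lies at the upper edge of that span. Add the class's median to a barrier at B3LYP-D3(BJ)/def2-SVP: in eight of ten or more of these steps the sum lay within 0.2 kcal/mol of the barrier at ωB97M-V/def2-TZVP; on a next step of the class allow for as much. On this step itself 7.2 kcal/mol with the median added gives 9.5 kcal/mol, 0.0 kcal/mol from the 9.5 kcal/mol at ωB97M-V/def2-TZVP: within that allowance; taken as it is, the barrier at B3LYP-D3(BJ)/def2-SVP misses that at ωB97M-V/def2-TZVP by 2.3 kcal/mol; this step is itself among the 31 steps counted.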